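`CO[c:7]1[cH:8][cH:6]oc(=O)[cH:4]1.CO[C:9]#[C:2]C>>CO[C:7]1=[CH:8][C@@H:6]2OC(=O)[C@H:4]1[C:2](C)=[C:9]2OC`

`CO[c:7]1[cH:8][cH:6]oc(=O)[cH:4]1.C[C:2]#[C:9]Br>>CO[C:7]1=[CH:8][C@H:6]2OC(=O)[C@@H:4]1[C:2](C)=[C:9]2Br`

The pair shown is made of two reactions of a single class: each time, from left to right as drawn, a Diels-Alder reaction of a 2-pyrone with an alkyne.

One group separates the two reactions: the substituent on C9 of the alkyne, a methoxy group in the methoxy member and a bromine atom in the bromo member. On the left-hand side of each reaction stand two separate molecules: the pyrone, the same in both members, and the alkyne, with C9 triple-bonded to C2. The pyrone is a six-membered ring with one oxygen in it. On the right-hand side stands one molecule. It has two bonds that the left-hand side lacks, C4-C2 and C6-C9, so the two alkyne carbons span the pyrone ring from C4 to C6 as a two-carbon bridge. No link between two atoms is gone outright, but the drawn bond types change: C4-C7 and C8-C6 are double on the left and single on the right, C7-C8 rises to a double bond, and C2-C9 is triple on the left and double on the right. The changed group sits directly on one of the atoms whose bonds change. On the left that atom is the alkyne carbon C9; on the right C9 is a doubly bonded carbon of the bridge, joined to C6 through the new bond.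

One definition serves both members: right-hand side less left-hand side, taken between the separate, relaxed molecules of the two sides; what is compared throughout is the reaction energy at B3LYP-D3(BJ)/def2-SVP in the gas phase; two reaction energies within 1.0 kcal/mol of each other are too close to call; otherwise the more negative one is named as the lower; the same structures, optimised at B3LYP-D3(BJ)/def2-SVP, are used for both kinds of energy, and the harmonic frequencies come from that level; each free energy is that of ideal gases at 1 atm and 298.15 K; both reactions join two molecules into one; the entropy lost with the free motion of two molecules enters only the free energy, with a plus sign.

In electronic energy the methoxy member shows a reaction energy of -39.8 kcal/mol, the bromo member one of -39.8 kcal/mol: to the tenth the two values agree, too close to call.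

For the reaction energy in free energy the calculation returns -21.1 kcal/mol for the methoxy member and -23.0 kcal/mol for the bromo member: a difference of 1.9 kcal/mol, and the bromo member lies lower.

The difference, the bromo member's reaction energy less the methoxy member's, is itself a reaction energy: that of a formal exchange, the bromo member's reaction run forwards and the methoxy member's run backwards.

The step from electronic energy to free energy changes the reaction energy of the methoxy member by +18.7 kcal/mol and that of the bromo member by +16.8 kcal/mol; the difference was 0.0 kcal/mol and becomes -1.9 kcal/mol: a change of 1.9 kcal/mol.

Within the class (533 counted pairs from 315 reactions), 0.6 kcal/mol is the median size of a difference's change, 17.9 kcal/mol that of a reaction energy's shift; in eight pairs out of ten the change is 1.9 kcal/mol or less; ranking is possible in electronic energy for 414 pairs: in free energy the ranking comes out the same in 359, opposite in 2, too close to call in 53; this pair is one of the pairs counted for the class.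

In the case of one more pair from this class, no correction is applied: the difference in electronic energy is taken over in free energy, and eight times out of ten that misses by 1.9 kcal/mol or less; the lower member stays the lower in 359 of 414 pairs that can be ranked; for a single reaction energy the median shift is 17.9 kcal/mol: at least twice a difference's 0.6 kcal/mol; what is measured is the change of the kind of energy, not the error of the harmonic treatment.

This pair's own difference changes by 1.9 kcal/mol between the two settings, within the rule's 1.9 kcal/mol; in electronic energy no lower member can be named, while in free energy the bromo member lies lower.

How often such an estimate holds was counted on some computed cases of the class; for further cases it may hold less often.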